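Question: for the addition of `C=CC=O` through its carbonyl group to the diene `C1=CC2(C=C1)CC2`, how far does the computed barrier differ among the levels applied to one set of optimised structures?

Answer. Start from the structures as drawn. In `C1CC12[CH:7]=[CH:4][CH:1]=[CH:2]2` the atoms C7, C4, C1 and C2 are the four diene carbons of a five-membered ring. C7 and C2 are both joined to the spiro carbon, which also belongs to a cyclopropane ring. In `C=C[CH:3]=[O:6]` the carbonyl carbon C3 bears a vinyl group and a hydrogen, and O6 is the carbonyl oxygen. The vinyl group appears unchanged in the product `C=C[C@@H:3]1[C@@H:7]2C3(CC3)[C@@H:2]([CH:1]=[CH:4]2)[O:6]1`, so the carbonyl group is the part that reacts.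

The drawn product fixes the changes. C7-C3 forms and C2-O6 forms. C7-C4 drops to a single bond, C1-C2 drops to a single bond, and C3-O6 drops to a single bond. C4-C1 rises to a double bond. At the saddle point the reacting atoms form a ring of six atoms, and the approach is exo.

The saddle point and the minima on both sides were optimised at B3LYP-D3(BJ)/def2-SVP; every other level is a single point on those structures. What does each other level do to the barrier, and what is the barrier at each? An energy is now needed, and the convention comes with it: the level is B3LYP-D3(BJ)/def2-SVP in the gas phase and the energies are given in electronic energy, unless something else is named; a barrier is counted from the separated molecules.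

The shifts come before the barriers, beginning with the same method in the other basis set: set against B3LYP-D3(BJ)/def2-SVP, B3LYP-D3(BJ)/def2-TZVP//B3LYP-D3(BJ)/def2-SVP raises the barrier, counted from the separated molecules, by 4.0 kcal/mol, both in electronic energy in the gas phase. For the next level, set against B3LYP-D3(BJ)/def2-SVP, PBE0-D3(BJ)/def2-TZVP//B3LYP-D3(BJ)/def2-SVP moves the barrier, counted from the separated molecules, by 0.6 kcal/mol, which counts as about the same, both in electronic energy in the gas phase. For the remaining level, set against B3LYP-D3(BJ)/def2-SVP, ωB97X-D/def2-SVP//B3LYP-D3(BJ)/def2-SVP raises the barrier, counted from the separated molecules, by 1.9 kcal/mol, both in electronic energy in the gas phase.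

Now the barriers themselves, in the same order of levels: the barrier in electronic energy above the separated molecules in the gas phase, always with the saddle point and the minima on both sides as optimised at B3LYP-D3(BJ)/def2-SVP, comes to 22.3 kcal/mol at B3LYP-D3(BJ)/def2-SVP, 26.3 kcal/mol at B3LYP-D3(BJ)/def2-TZVP, 21.7 kcal/mol at PBE0-D3(BJ)/def2-TZVP and 24.2 kcal/mol at ωB97X-D/def2-SVP.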